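Bonds to make, read off `C[C:7](C)=[S+:9][O-:2].CC/[CH:3]=[CH:4]/C=O>>CC[C@@H:3]1[O:2][S:9][C:7](C)(C)[C@H:4]1C=O`: C7-C4 and O2-C3.

The step drawn here, read from left to right, is a 1,3-dipolar cycloaddition of a sulfine (a thiocarbonyl oxide) to an alkene.

Left side, the sulfine: C7 carries two methyl groups and a double bond to S9; S9 carries a formal plus charge and a single bond to O2, and O2 carries a formal minus charge. The partner is an aldehyde with a trans double bond between C4 and C3. C4 bears the formyl group and one hydrogen; C3 bears an ethyl group and one hydrogen.

Right side: one neutral molecule, a five-membered ring running O2, S9, C7, C4, C3 and back to O2, with one oxygen, one sulfur and three carbons as ring atoms. The new bond C7-C4 joins the dimethyl carbon of the sulfine to the formyl-bearing carbon. The new bond O2-C3 puts the sulfine's oxygen on the ethyl-bearing carbon. C7-S9 drops to a single bond, and C4-C3 drops to a single bond. No bond is drawn as broken outright. The formal charges on S9 and O2 are gone on the product side. C3 and C4 are stereocentres, each drawn with a defined configuration.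

The comparison is of electronic energies in the gas phase; one set of geometries, optimised at B3LYP-D3(BJ)/def2-SVP, serves both levels; by reaction energy is meant the difference between the separate, relaxed molecules of the two sides. This step's reaction energy is -33.9 kcal/mol at B3LYP-D3(BJ)/def2-SVP and -16.0 kcal/mol at B3LYP-D3(BJ)/def2-TZVP; that is a shift of +17.9 kcal/mol. Within the class, over 512 counted steps, the shift has a median of +18.3 kcal/mol, eight of ten from +17.3 kcal/mol to +19.8 kcal/mol; this step is among those counted and lies inside that span. Given a further step of the class, add 18.3 kcal/mol to the value at B3LYP-D3(BJ)/def2-SVP, and the result estimates that step's reaction energy at B3LYP-D3(BJ)/def2-TZVP, with a margin of 1.5 kcal/mol, as far as that span reaches from the median; that margin is on the change of level alone. This step by the rule: -33.9 kcal/mol plus 18.3 kcal/mol comes to -15.6 kcal/mol, where B3LYP-D3(BJ)/def2-TZVP gives -16.0 kcal/mol, a gap of 0.4 kcal/mol, inside the margin. B3LYP-D3(BJ)/def2-TZVP puts this step's reaction energy too high: on the same geometries ωB97M-V/def2-TZVP gives -27.8 kcal/mol.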